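Start with what a chemist sees on the drawing of the propanoyl member: `O=C1CC[N+:8](=[CH2:9])[N-:2]1.CCC(=O)/[CH:7]=[CH:5]\C>>CCC(=O)[C@@H:7]1[N:2]2C(=O)CC[N:8]2[CH2:9][C@@H:5]1C`. The dipole `[CH2:9]=[N+:8]1CCC(=O)[N-:2]1` is a five-membered ring. In that ring N8 bears the methylene end, C9, and N2 stands next to the ring carbonyl. The alkene `C/[CH:5]=[CH:7]\C(=O)CC` carries a methyl group on C5 and the propanoyl group on C7. Two bonds form, C9-C5 and N2-C7, and C5-C7 and C9-N8 each drop to a single bond. The formyl member uses the same dipole with the alkene `C/[CH:5]=[CH:7]\C=O`, which has a formyl group on C7 in place of the propanoyl group. This one change sits directly on an atom that gains a bond.

From these structures the forecaster reasoned that an aldehyde carbonyl would withdraw electrons more strongly than a ketone carbonyl, because the ethyl on the ketone should donate weakly. The forecaster expected a poorer alkene to give an electron-rich dipole a lower barrier. The forecaster pictured a second effect pointing the same way: a hydrogen on the carbonyl should cost nothing, while an ethyl chain would have to twist the acyl group and bump against the dipole ring and the methyl group. The forecaster concluded that the formyl member should have the lower barrier, and that both effects would add to the gap.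

Unless something else is named, barriers are counted from the separated molecules and given in electronic energy, in the gas phase, at ωB97M-V/def2-TZVP//B3LYP-D3(BJ)/def2-SVP. The blind forecast that the formyl member would have the lower barrier does not hold: the barrier in electronic energy above the separated molecules at ωB97M-V/def2-TZVP//B3LYP-D3(BJ)/def2-SVP in the gas phase for the formyl member, 6.1 kcal/mol, is higher than that for the propanoyl member, 4.5 kcal/mol. On the size of the gap, the blind forecast of 2.5 kcal/mol for the gap by which the formyl member would lie below the other, both barriers taken in electronic energy above the separated molecules at ωB97M-V/def2-TZVP//B3LYP-D3(BJ)/def2-SVP in the gas phase, came out 4.1 kcal/mol too large. In the calculation, the barrier in electronic energy above the separated molecules at ωB97M-V/def2-TZVP//B3LYP-D3(BJ)/def2-SVP in the gas phase of the propanoyl member lies 1.6 kcal/mol below that of the formyl member.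

What do the two transition states look like? The bond to look at next is N2-C7, which closes on the carbon that carries the changed group. N2-C7 at the transition state of the formyl member, 2.55 Å, is longer than that bond at the transition state of the propanoyl member, 2.48 Å. The other new bond is C9-C5. The formyl member has lengths of 1.99 Å for C9-C5 and 2.55 Å for N2-C7 at the transition state of the formyl member, and the propanoyl member has lengths of 1.99 Å for C9-C5 and 2.48 Å for N2-C7 at the transition state of the propanoyl member.

On the scale used from here on, bond orders are Wiberg bond orders in the IAO basis, at B3LYP-D3(BJ)/def2-SVP. The two members are about the same in the C9-C5 distance, the share of its change in bond order that C9-C5 has made and the share of its change in bond order that N2-C7 has made, all at the transition state. Within each member, at the transition state of the formyl member, C9-C5 is further along than N2-C7, and C9-C5 is further along than N2-C7 at the transition state of the propanoyl member. As for the position of the saddle point, the transition state is early in both members.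

At the far end of the step, the reaction energy in electronic energy between the separate, relaxed molecules of the two sides at ωB97M-V/def2-TZVP//B3LYP-D3(BJ)/def2-SVP in the gas phase for the propanoyl member, -45.6 kcal/mol, is lower than that for the formyl member, -43.0 kcal/mol. A second pair of barriers belongs to the same structures: the barrier in electronic energy above the separated molecules at B3LYP-D3(BJ)/def2-SVP in the gas phase for the propanoyl member, -2.2 kcal/mol, is lower than that for the formyl member, -0.4 kcal/mol.

And the barrier beside the N2-C7 distance at the transition state?

In this pair the lower barrier in electronic energy above the separated molecules at ωB97M-V/def2-TZVP//B3LYP-D3(BJ)/def2-SVP in the gas phase goes with the shorter N2-C7 distance at the transition state.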